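Read off `N[C:8](=O)[O:3]N[C:9](O)=[O:6]>>N[C:8](=O)[O:6][C:9]1(O)N[O:3]1`, the bonds to be made are C9-O3 and C8-O6, and the bond to be broken is C8-O3. In this step two carbon-oxygen bonds form, a carbon-oxygen bond breaks and a carbon-oxygen double bond becomes a single bond; the steps of its class, steps that start from one molecule, taken from two public data sets and computed anew, all share this pattern of bonds between the same elements. The class takes in which changing bonds share an atom and leaves out all else in a structure; in size the members go up to 10 non-hydrogen atoms. The reactant is one open chain: two carbonyl carbons, C8 and C9, are linked through O3 and a nitrogen atom, in the order C8, O3, nitrogen, C9. C8 carries an amino group and a doubly bonded oxygen beside O3. O3 has C8 and the nitrogen as its two neighbours, and the nitrogen carries one hydrogen. C9 carries that nitrogen, a hydroxyl group and O6, the oxygen of its double bond. C9-O6 drops to a single bond. At the saddle point the reacting atoms C8, O3, C9 and O6 form a ring of four atoms. New in the product is a three-membered ring of C9, O3 and the nitrogen. C9 now bears four singly bonded neighbours: O3, O6, the nitrogen and the hydroxyl oxygen. O3 now bears C9 and the nitrogen. C8 now bears O6 in place of O3, with O6 as the link between C8 and C9. The geometries come from B3LYP-D3(BJ)/def2-SVP; the barriers, electronic energies in the gas phase, count from the minimum at the reactant end of the path. The barrier of this step: 69.6 kcal/mol at M06-2X/def2-TZVP; 65.7 kcal/mol at ωB97M-V/def2-TZVP; the move, -3.9 kcal/mol. For that change the class's median is -3.0 kcal/mol over 72 steps computed alike; eight of ten lie between -3.9 kcal/mol and -2.4 kcal/mol; this step lies at the lower edge of that span. The barrier at ωB97M-V/def2-TZVP of a next step computed alike is estimated by its barrier at M06-2X/def2-TZVP with the class's median added, give or take 0.9 kcal/mol: in the class itself that held for eight of ten or more of the steps. With nothing added this step's barrier at M06-2X/def2-TZVP lies 3.9 kcal/mol from the one at ωB97M-V/def2-TZVP; the class's median brings it to 66.6 kcal/mol, which is 0.9 kcal/mol off: within the allowance. This step belongs to the 72 steps counted.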